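In the reactant `CO[B:2](OC)[CH2:6][C:7](C1OCCO1)=[O:8]`, boron B2 bears two methoxy groups and one carbon, the methylene carbon C6. C6 carries two hydrogens and is bonded on its other side to the carbonyl carbon C7, whose double bond runs to O8. The third group on C7 is a five-membered ring of three carbons and two oxygens, attached through the ring carbon that lies between the two ring oxygens; that carbon also bears one hydrogen. The product is `CO[B:2](OC)[O:8][C:7](C1OCCO1)=[CH2:6]`. As drawn, from left to right, this step is a 1,3-shift of boron from carbon to oxygen in an alpha-boryl ketone.

The two methoxy groups and the five-membered ring stand unchanged on both sides of the arrow, and both molecules are neutral, with no formal charge on any atom. All the bond changes lie along one row of four atoms, which in the reactant runs from boron through C6 and C7 to O8. B2 and O8 are the two ends of that row, and they are not bonded to each other in the reactant. One bond breaks and one bond forms: the B2-C6 bond breaks, and B2-O8 is the new bond. The other two bonds of the row change their order: C6-C7 rises to a double bond, and C7-O8 drops to a single bond. What is new in the product is a boron bearing three oxygens, those of its two methoxy groups and O8, and a carbon-carbon double bond with a methylene end at C6. C7 now bears O8 through a single bond, the double bond to C6, and the five-membered ring.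

Geometries from B3LYP-D3(BJ)/def2-SVP; on them electronic energies in the gas phase, barriers from the reactant at its lowest located minimum. From B3LYP-D3(BJ)/def2-SVP to ωB97M-V/def2-TZVP this step's barrier goes from 33.9 kcal/mol to 31.3 kcal/mol: by -2.6 kcal/mol. Eight of ten of the 64 steps of its class computed alike show a move between -2.7 kcal/mol and -0.8 kcal/mol, with a median of -1.8 kcal/mol: this step lies inside that span. For a next step of this class computed alike: add the class's median to the barrier at B3LYP-D3(BJ)/def2-SVP and allow for 1.0 kcal/mol: in eight of ten or more of these steps the sum lay that near the barrier at ωB97M-V/def2-TZVP. For this step the sum is 32.1 kcal/mol and the barrier at ωB97M-V/def2-TZVP 31.3 kcal/mol: 0.8 kcal/mol apart, within the allowance; without the median added the miss is 2.6 kcal/mol; this step is itself among the 64 steps counted.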